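We begin at the reactant end of the path, with both partners on the board exactly as drawn: `CC(C)(C)[C:8]#[N+:2][N-:9]C.FC(F)(F)[C:5]#[CH:1]>>CC(C)(C)[c:8]1[n:2][n:9](C)[cH:1][c:5]1C(F)(F)F`. As drawn, from left to right, this step is a 1,3-dipolar cycloaddition of a nitrile imine to an alkyne.

Let us read the left side slowly. In `C[N-:9][N+:2]#[C:8]C(C)(C)C` we have a chain of three atoms, C8, N2 and N9. C8 carries the tert-butyl group and is joined to N2 by a triple bond. N2 bears the formal positive charge, and N9 bears the formal negative charge together with a methyl group. In `[CH:1]#[C:5]C(F)(F)F` the triple bond is C5-C1: C5 carries the trifluoromethyl group and C1 carries a hydrogen.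

Now the right side. We see that `C[n:9]1[cH:1][c:5](C(F)(F)F)[c:8](C(C)(C)C)[n:2]1` holds a five-membered ring with two nitrogens next to each other. The chain gives three ring atoms and the alkyne gives two. Reading the labels around that ring, we go C8, N2, N9, C1, C5 and back to C8. Two bonds form, then: C8-C5 and N9-C1. The tert-butyl group and the trifluoromethyl group stand on neighbouring ring carbons, and the methyl group stays on N9. C8-N2 and C5-C1, triple bonds on the left, both lie inside the ring on the right.

Three things stay open for us: where the transition state lies, how high it stands, and how far the bond changes have come there.

The setting, unless another is named: electronic energy, B3LYP-D3(BJ)/def2-SVP, the gas phase, with a barrier measured from the complex of the two partners. Bond orders are Wiberg bond orders in the IAO basis and charges are IAO charges. The path runs in one stage.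

Where does the transition state lie? The transition state comes at 20% of the stretch of the path in which the bonds change. How high does it stand? The calculation arrives at a barrier of 4.8 kcal/mol above the complex of the two partners, in electronic energy at B3LYP-D3(BJ)/def2-SVP in the gas phase. Beside it we write a barrier of 6.2 kcal/mol above the complex of the two partners, in electronic energy at ωB97M-V/def2-TZVP//B3LYP-D3(BJ)/def2-SVP in the gas phase. How far have the bond changes come there? Judged by how far the bond changes have come at the transition state, 14% on average (under 40% early, over 60% late), the transition state is early; the per cent of the stretch says where it lies on the way, which is another measure.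

The atoms to watch along the path are C8 with C5, and N9 with C1, and in the calculation at 25% of the stretch of the path in which the bonds change, the electronic energy at B3LYP-D3(BJ)/def2-SVP in the gas phase is 4.5 kcal/mol above the complex of the two partners, with C8-C5 at 2.44 Å (bond order 0.22), N9-C1 at 2.23 Å (0.27).

N2 stands between C8 and N9 in the ring as drawn.

We stay with C8-C5 and N9-C1 on the board: at 98% of that stretch the energy is -90.8 kcal/mol, with C8-C5 at 1.50 Å (bond order 1.20), N9-C1 at 1.38 Å (1.24).

The point at 98% of that stretch is not the path's end: its energy stands 21.2 kcal/mol above the minimum at the product end of the path. For the step as a whole we write down a reaction energy of -112.0 kcal/mol between the minima at the two ends of the path, in electronic energy at B3LYP-D3(BJ)/def2-SVP in the gas phase.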